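`o1[cH:9][cH:3][cH:6][cH:7]1.CN(C)/[CH:1]=[CH:5]/C#N`

Of the two reactants, the open-chain alkene carries its substituents directly on the reacting carbons: the dimethylamino group sits on C1 and the cyano group on C5. In the five-membered ring `[cH:6]1[cH:3][cH:9]o[cH:7]1`, the oxygen is bonded to C9 and C7, the two carbons that take up the alkene. The bonds C9-C1 and C7-C5 form, C3-C6 rises to a double bond, and C9-C3, C6-C7 and C1-C5 drop to single bonds. The product `CN(C)[C@H:1]1[C@H:5](C#N)[C@H:7]2[CH:6]=[CH:3][C@@H:9]1O2` keeps the oxygen as a bridge between C9 and C7. The step drawn here, read from left to right, is a Diels-Alder reaction. At the transition state of this exo path, the reacting atoms form a ring of six atoms.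

The forecaster judged the ring a poor diene. It expected the loss of the ring's stabilisation to be the main cost of reaching the transition state. The forecaster reasoned that the polarised alkene should bring the barrier below that of an unactivated alkene. It argued that the absence of solvent should keep the barrier from becoming very low. On the energy of the whole step, the forecaster reasoned that two pi bonds would become two sigma bonds. It expected the lost ring stabilisation and the lost conjugation between the amino and cyano groups to offset part of that gain.

How high, then, is the step? What follows is electronic energy at ωB97M-V/def2-TZVP on geometries from B3LYP-D3(BJ)/def2-SVP in the gas phase wherever nothing else is named, with each barrier counted from the separated molecules. In the calculation, the exo transition state presents a 30.4 kcal/mol barrier in electronic energy above the separated molecules at ωB97M-V/def2-TZVP//B3LYP-D3(BJ)/def2-SVP in the gas phase. The blind forecast of 22.0 kcal/mol for the barrier in electronic energy above the separated molecules at ωB97M-V/def2-TZVP//B3LYP-D3(BJ)/def2-SVP in the gas phase came out 8.4 kcal/mol too low.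

The same saddle point can be quoted in other kinds of energy. Zero-point energy enters next, with a 31.5 kcal/mol barrier in electronic energy with zero-point energy above the separated molecules at ωB97M-V/def2-TZVP//B3LYP-D3(BJ)/def2-SVP in the gas phase. For enthalpy, the figure is a 30.7 kcal/mol barrier in enthalpy above the separated molecules at ωB97M-V/def2-TZVP//B3LYP-D3(BJ)/def2-SVP in the gas phase. Free energy then comes as a 44.6 kcal/mol barrier in free energy (harmonic, 1 atm) above the separated molecules at ωB97M-V/def2-TZVP//B3LYP-D3(BJ)/def2-SVP in the gas phase. The treatment of low modes after Grimme places the entropy of each vibration between that of a harmonic oscillator and that of a free rotor, closer to the rotor the softer the vibration, while zero-point energy and enthalpy stay harmonic. That treatment yields a 44.9 kcal/mol barrier in free energy (low modes after Grimme, 1 atm) above the separated molecules at ωB97M-V/def2-TZVP//B3LYP-D3(BJ)/def2-SVP in the gas phase. A change of standard state brings a 42.7 kcal/mol barrier in free energy (harmonic, 1 M) above the separated molecules at ωB97M-V/def2-TZVP//B3LYP-D3(BJ)/def2-SVP in the gas phase. With both the Grimme treatment and that standard state, the figure is a 43.0 kcal/mol barrier in free energy (low modes after Grimme, 1 M) above the separated molecules at ωB97M-V/def2-TZVP//B3LYP-D3(BJ)/def2-SVP in the gas phase.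

The start of the count is a separate choice. The complex of the two partners offers a second zero, and from it the calculation finds a 35.7 kcal/mol barrier in electronic energy above the complex of the two partners at ωB97M-V/def2-TZVP//B3LYP-D3(BJ)/def2-SVP in the gas phase. The corresponding figure with the Grimme treatment is a 38.7 kcal/mol barrier in free energy (low modes after Grimme, 1 M) above the complex of the two partners at ωB97M-V/def2-TZVP//B3LYP-D3(BJ)/def2-SVP in the gas phase.

For the step as a whole, the two sides are linked by a reaction energy in electronic energy between the separate, relaxed molecules of the two sides at ωB97M-V/def2-TZVP//B3LYP-D3(BJ)/def2-SVP in the gas phase that comes to -2.7 kcal/mol. The blind forecast of -10.0 kcal/mol for the reaction energy in electronic energy between the separate, relaxed molecules of the two sides at ωB97M-V/def2-TZVP//B3LYP-D3(BJ)/def2-SVP in the gas phase came out 7.3 kcal/mol too low.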